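Which bonds have to be made and broken in `C/[CH:1]=[CH:7]/COC/[CH:9]=[CH:2]/[CH:4]=[CH:6]/F>>C[C@H:1]1[C@@H:7]2COC[C@H:9]2[CH:2]=[CH:4][C@H:6]1F`? The bonds C9-C7 and C6-C1 form. No bond is drawn as breaking outright, yet C9-C2, C4-C6 and C7-C1 each drop to a single bond, while C2-C4 rises to a double bond. The step drawn here, read from left to right, is an intramolecular Diels-Alder reaction. What do the drawn structures show beyond that? C7 and C9 are linked through a chain of two methylene groups and an oxygen atom, so C9-C7 closes a five-membered ring. C6-C1 closes a six-membered carbon ring, with the methyl group on C1 and the fluorine on C6.

Before trusting any barrier, a sceptic has to know where its structures come from. The saddle point is trans, and it and the minima on both sides were optimised at B3LYP-D3(BJ)/def2-SVP. Each of the three other levels is a single point on those structures. For the energies that open this account, the level is B3LYP-D3(BJ)/def2-SVP in the gas phase, the energies are given in electronic energy and a barrier is counted from the reactant at its lowest located minimum, unless something else is named. What has to be known next? Which way does the barrier shift at each other level, and by how much?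

With the structures held, from B3LYP-D3(BJ)/def2-SVP to M06-2X/def2-TZVP//B3LYP-D3(BJ)/def2-SVP the barrier, counted from the reactant at its lowest located minimum, rises by 4.5 kcal/mol; both barriers are in electronic energy in the gas phase. The second single point answers the same question: from B3LYP-D3(BJ)/def2-SVP to ωB97M-V/def2-TZVP//B3LYP-D3(BJ)/def2-SVP the barrier, counted from the reactant at its lowest located minimum, rises by 4.5 kcal/mol; both barriers are in electronic energy in the gas phase. The third brings a different functional into the comparison: from B3LYP-D3(BJ)/def2-SVP to ωB97X-D/def2-SVP//B3LYP-D3(BJ)/def2-SVP the barrier, counted from the reactant at its lowest located minimum, rises by 3.6 kcal/mol; both barriers are in electronic energy in the gas phase.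

Those are differences, and a careful reader also wants the barriers themselves. On this step, keeping the structures of the saddle point and of the minima on both sides as B3LYP-D3(BJ)/def2-SVP gave them, the barrier in electronic energy above the reactant at its lowest located minimum in the gas phase is 23.6 kcal/mol at B3LYP-D3(BJ)/def2-SVP, 28.1 kcal/mol at M06-2X/def2-TZVP, 28.1 kcal/mol at ωB97M-V/def2-TZVP and 27.2 kcal/mol at ωB97X-D/def2-SVP.

What about the far end of the path, the product set against the reactant? The optimisation level itself yields a reaction energy that comes to -31.9 kcal/mol in electronic energy between the reactant and the product, each at its lowest located minimum at B3LYP-D3(BJ)/def2-SVP in the gas phase. The first single point brings a reaction energy that comes to -33.2 kcal/mol in electronic energy between the reactant and the product, each at its lowest located minimum at M06-2X/def2-TZVP//B3LYP-D3(BJ)/def2-SVP in the gas phase. The second brings a reaction energy that comes to -37.1 kcal/mol in electronic energy between the reactant and the product, each at its lowest located minimum at ωB97M-V/def2-TZVP//B3LYP-D3(BJ)/def2-SVP in the gas phase. The third brings a reaction energy that comes to -40.0 kcal/mol in electronic energy between the reactant and the product, each at its lowest located minimum at ωB97X-D/def2-SVP//B3LYP-D3(BJ)/def2-SVP in the gas phase.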